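Question: for the step `C[C:2](=[O:1])[N:6](C)[SiH2:5]C1CC1>>C/[C:2]([O:1][SiH2:5]C1CC1)=[N:6]\C`, how high is the barrier, and how far does the number shift from level to level on a single set of optimised structures?

On the left, C2 carries a methyl group and a double bond to O1, and N6 carries a methyl group, C2 and Si5, while Si5 bears two hydrogens and a cyclopropyl group. On the right, Si5 with its hydrogens and its cyclopropyl group is bonded to O1, and N6 keeps its methyl group. The bond Si5-O1 forms and Si5-N6 breaks, N6-C2 rises to a double bond, and C2-O1 drops to a single bond. As drawn, from left to right, this step is a 1,3-shift of a silyl group from nitrogen to oxygen.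

The saddle point and the minima on both sides were optimised at B3LYP-D3(BJ)/def2-SVP, and every other level here is a single point on those geometries. How high is the barrier at each level, what is the reaction energy, and how far does each barrier lie from the one at the geometry's own level?

The level is B3LYP-D3(BJ)/def2-SVP in the gas phase and the energies are given in electronic energy, unless something else is named; a barrier is counted from the reactant at its lowest located minimum. The step as drawn has a barrier of 15.2 kcal/mol in electronic energy above the reactant at its lowest located minimum at B3LYP-D3(BJ)/def2-SVP in the gas phase. Beside it stands a reaction energy of 5.7 kcal/mol in electronic energy between the separate, relaxed molecules of the two sides at B3LYP-D3(BJ)/def2-SVP in the gas phase.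

The first single point keeps the density functional of the geometry and changes the basis set. It yields a barrier of 14.3 kcal/mol in electronic energy above the reactant at its lowest located minimum at B3LYP-D3(BJ)/6-31G(d)//B3LYP-D3(BJ)/def2-SVP in the gas phase. With it comes a reaction energy of 4.8 kcal/mol in electronic energy between the separate, relaxed molecules of the two sides at B3LYP-D3(BJ)/6-31G(d)//B3LYP-D3(BJ)/def2-SVP in the gas phase. In electronic energy in the gas phase, the change from B3LYP-D3(BJ)/def2-SVP to B3LYP-D3(BJ)/6-31G(d)//B3LYP-D3(BJ)/def2-SVP moves the barrier, counted from the reactant at its lowest located minimum, by 0.9 kcal/mol, which counts as about the same.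

The next single point keeps the basis set of the geometry and changes the density functional. Here the step has a barrier of 15.2 kcal/mol in electronic energy above the reactant at its lowest located minimum at ωB97X-D/def2-SVP//B3LYP-D3(BJ)/def2-SVP in the gas phase. Its companion is a reaction energy of 7.2 kcal/mol in electronic energy between the separate, relaxed molecules of the two sides at ωB97X-D/def2-SVP//B3LYP-D3(BJ)/def2-SVP in the gas phase. In electronic energy in the gas phase, the change from B3LYP-D3(BJ)/def2-SVP to ωB97X-D/def2-SVP//B3LYP-D3(BJ)/def2-SVP moves the barrier, counted from the reactant at its lowest located minimum, by 0.0 kcal/mol, which counts as about the same.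

Two levels remain, and each changes density functional and basis set at once. The first of them yields a barrier of 16.6 kcal/mol in electronic energy above the reactant at its lowest located minimum at M06-2X/6-311+G(d,p)//B3LYP-D3(BJ)/def2-SVP in the gas phase. With it comes a reaction energy of 5.6 kcal/mol in electronic energy between the separate, relaxed molecules of the two sides at M06-2X/6-311+G(d,p)//B3LYP-D3(BJ)/def2-SVP in the gas phase. In electronic energy in the gas phase, the change from B3LYP-D3(BJ)/def2-SVP to M06-2X/6-311+G(d,p)//B3LYP-D3(BJ)/def2-SVP raises the barrier, counted from the reactant at its lowest located minimum, by 1.4 kcal/mol.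

The second of them yields a barrier of 12.8 kcal/mol in electronic energy above the reactant at its lowest located minimum at PBE0-D3(BJ)/def2-TZVP//B3LYP-D3(BJ)/def2-SVP in the gas phase. Beside it stands a reaction energy of 5.3 kcal/mol in electronic energy between the separate, relaxed molecules of the two sides at PBE0-D3(BJ)/def2-TZVP//B3LYP-D3(BJ)/def2-SVP in the gas phase. In electronic energy in the gas phase, the change from B3LYP-D3(BJ)/def2-SVP to PBE0-D3(BJ)/def2-TZVP//B3LYP-D3(BJ)/def2-SVP lowers the barrier, counted from the reactant at its lowest located minimum, by 2.4 kcal/mol.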